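`O=[C:1]1[CH:2]=[C:3](Cl)[C@H:8]1Br>>O=[C:1]=[CH:2]/[C:3](Cl)=[CH:8]\Br`

`CC(C)(C)[C@@H:8]1[C:1](=O)[CH:2]=[C:3]1Cl>>CC(C)(C)/[CH:8]=[C:3](/Cl)[CH:2]=[C:1]=O`

The two reactions shown share their class: either one, taken from left to right as drawn, is an electrocyclic ring opening of a cyclobutenone to a vinylketene.

Same in both: the left-hand side is a four-membered ring of C1, C2, C3 and C8, with a carbonyl oxygen on C1, a chlorine on C3, and a double bond between C2 and C3. C8 is the saturated ring carbon, bonded to C1 and C3, and it carries one hydrogen plus the group that varies. The right-hand side has no ring: it is an open chain running from the oxygen through C1, C2 and C3 to C8, with a ketene unit at one end and a carbon-carbon double bond at the other. The bond changes are common to the two members. C1-C8 breaks. C1-C2 rises to a double bond. C3-C8 rises to a double bond. C2-C3 drops to a single bond.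

The one changed group: the bromo member has a bromine atom on C8, and the tert-butyl member has a tert-butyl group there, attached through its central carbon. On the left-hand side, the group sits directly on a ring atom whose bonds change, next to C1 and C3. On the right-hand side, it sits on C8 as the chain-end carbon of the C3-C8 double bond.

Gas phase and electronic energy are common to the four reaction energies; lower means more negative or less positive, and a lower member is named only where the two differ by more than 1.0 kcal/mol; the structures of reactants and products were optimised once, at B3LYP-D3(BJ)/def2-SVP, and both levels use them; one definition serves both members: right-hand side less left-hand side, taken between the reactant and the product, each at its lowest located minimum.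

For the reaction energy at B3LYP/def2-SVP the calculation returns -4.3 kcal/mol for the bromo member and 0.6 kcal/mol for the tert-butyl member; the two differ by 4.9 kcal/mol, with the bromo member the lower.

Taken at B3LYP-D3(BJ)/def2-SVP, the reaction energy is -4.5 kcal/mol in the bromo member's case and 1.5 kcal/mol in the tert-butyl member's, so that the bromo member lies 6.0 kcal/mol lower.

On paper, the tert-butyl member's reaction forwards and the bromo member's backwards add up to an exchange, whose energy is the tert-butyl member's reaction energy less the bromo member's.

Putting B3LYP-D3(BJ)/def2-SVP in place of B3LYP/def2-SVP shifts the bromo member's reaction energy by -0.2 kcal/mol and the tert-butyl member's by +0.9 kcal/mol; the difference was +4.9 kcal/mol and becomes +6.0 kcal/mol: a change of 1.1 kcal/mol.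

Within the class (350 counted pairs from 307 reactions), by size, reaction energies shift by 0.6 kcal/mol in the median and differences change by 0.4 kcal/mol; eight in ten differences change by no more than 0.8 kcal/mol; for the 253 pairs that can be ranked at B3LYP/def2-SVP, the ranking at B3LYP-D3(BJ)/def2-SVP is the same in 238, reversed in none and too close to call in 15; this pair is part of that count.

In the case of one more pair from this class, carry the difference at B3LYP/def2-SVP over unchanged; eight times out of ten the difference at B3LYP-D3(BJ)/def2-SVP lies within 0.8 kcal/mol of that; the lower member stays the lower in 238 of 253 pairs that can be ranked; one reaction energy alone shifts by 0.6 kcal/mol in the median, more than the 0.4 kcal/mol of a difference but short of double; the accuracy of either level is not what these counts test.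

Carried over unchanged, this pair's difference would be off by 1.1 kcal/mol, outside the 0.8 kcal/mol allowed; the ranking is the same both times: the bromo member lies lower at B3LYP/def2-SVP and at B3LYP-D3(BJ)/def2-SVP.

How often such an estimate holds was counted on some computed cases of the class; for further cases it may hold less often.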